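Notes to self on the enal plus enamine step. The forecaster thought at once that this would be no ordinary conjugate addition. What the drawn structures show is this: `C=[CH:8][CH:2]=O.C/[CH:1]=[CH:4]\N>>C=[CH:8][CH:4](N)[CH:1](C)[CH:2]=O`. The double bond C4-C1 of one molecule is slotted into the single bond between the aldehyde carbon and the vinyl carbon of the other. C1-C2 forms, C4-C8 forms, C2-C8 breaks. C1 carries the methyl group and C4 the amino group. C2 is the aldehyde carbon, and C8 is the inner carbon of the vinyl group.

How the forecast went from there. The forecaster reasoned that trading a carbon-carbon single bond and a pi bond for two new single bonds through a four-centre array would have no easy route. It reasoned that the electrons could not flow around such a ring without a node. The breaking bond was thought to be strong and unpolarised, and its cleavage was expected to be the main cost. The forecaster argued that the substituents would soften this somewhat. The methyl-bearing carbon should be the nucleophilic end and would meet the carbonyl carbon. The amino group should steady positive character on its own carbon as the vinyl carbon arrives. The forecaster mistakenly thought that the vinyl group might let the migrating carbon carry some allylic character while it hangs between old and new partner, though that carbon is itself part of the double bond and so is vinylic. Even so, the forecaster concluded that the intrinsic cost would decide the barrier. For the geometry, the forecaster pictured the migrating carbon sitting between its two partners. The old bond should then be clearly stretched and the new bond to the amino carbon should still be long. On position along the path, the forecaster inferred a saddle point roughly midway.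

Now the calculation, geometry to start with. Names for later: partner A is `C=[CH:8][CH:2]=O`, which bears C2 and C8, and partner B is `C/[CH:1]=[CH:4]\N`, which bears C1 and C4. The reacting atoms form a ring of four atoms at the saddle point, made of C1, C2, C8 and C4. For the new bond to the amino carbon, the optimised structure has C4-C8 measuring 2.15 Å at the transition state, on its way to C4-C8 measuring 1.52 Å at the product end of the path. On that distance, the blind forecast of 2.15 Å for C4-C8 at the transition state is exactly the calculated value and counts as a hit. The old bond of partner A starts with C2-C8 measuring 1.48 Å at the reactant end of the path, and at the saddle point I find C2-C8 measuring 1.76 Å at the transition state. The forecast of 2.05 Å for C2-C8 is 0.29 Å longer than the calculated value. The third bond of the set deserves a note as well: C4-C8 at the transition state, 2.15 Å, is longer than C1-C2, 1.58 Å.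

Next question for me: how far has each bond come? A convention to fix beforehand: charges are IAO charges and bond orders are Wiberg bond orders in the IAO basis, at B3LYP-D3(BJ)/def2-SVP. In those terms C1-C2 stands at 87% of its change in bond order at the transition state, while C4-C8 stands at 30% of its change in bond order. For the breaking bond, C2-C8 stands at 39% of its change in bond order. As for the sequence, along the path C1-C2 changes before C4-C8, and along the path C2-C8 lags behind C1-C2. Averaging over the set, the three forming and breaking bonds have made 52% of their change in bond order on average at the transition state. Where the saddle point sits on the path: the blind forecast that the transition state would be central holds: the transition state is central.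

Charge flow between the two molecules is worth keeping too: partner B has given up 0.42 e of charge at the transition state.

Finally the energies, with the bookkeeping stated once: barriers are counted from the complex of the two partners; unless something else is named they are given in electronic energy, in the gas phase, at ωB97M-V/def2-TZVP//B3LYP-D3(BJ)/def2-SVP. The split into distortion and interaction is counted from another starting point: the 54.8 kcal/mol of electronic energy to distort partner A, the 23.5 kcal/mol of electronic energy to distort partner B and the electronic interaction energy of -30.9 kcal/mol between them add up to the barrier of 47.4 kcal/mol in electronic energy above the separated molecules at B3LYP-D3(BJ)/def2-SVP in the gas phase. Between the two ends of the path the calculation gives a reaction energy in electronic energy between the minima at the two ends of the path at ωB97M-V/def2-TZVP//B3LYP-D3(BJ)/def2-SVP in the gas phase that comes to -14.8 kcal/mol. The climb from the complex comes out as a barrier in electronic energy above the complex of the two partners at ωB97M-V/def2-TZVP//B3LYP-D3(BJ)/def2-SVP in the gas phase that comes to 54.5 kcal/mol. Against that number, the blind forecast of 62.0 kcal/mol for the barrier in electronic energy above the complex of the two partners at ωB97M-V/def2-TZVP//B3LYP-D3(BJ)/def2-SVP in the gas phase lies 7.5 kcal/mol over the calculated value.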